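`CC(C)C/[C:1]([CH2:3]C(C)C)=[O+:8]/[O-:7]`

H3-O7 forms and H3-C3 breaks in the reaction `CC(C)C/[C:1]([CH2:3]C(C)C)=[O+:8]/[O-:7]>>CC(C)C/[C:1](=[CH:3]\C(C)C)[O:8][OH:7]`. The step drawn here, read from left to right, is a 1,4-shift of a hydrogen from the syn alkyl group of a carbonyl oxide to its end oxygen. The reactant `CC(C)C[C:1]([CH2:3]C(C)C)=[O+:8][O-:7]` is a carbonyl oxide: C1 is doubly bonded to O8, which bears the formal positive charge, and O8 is singly bonded to the end oxygen O7, which bears the formal negative charge. C1 carries two isobutyl groups as drawn. One of them is attached through C3, a methylene carbon that holds H3 and a second hydrogen and is joined on its other side to an isopropyl group. H3 passes from C3 to O7. C3-C1 rises to a double bond, and C1-O8 drops to a single bond. The product `CC(C)/[CH:3]=[C:1](\CC(C)C)[O:8][OH:7]` is an alkenyl hydroperoxide and carries no formal charge. In it C3 holds one hydrogen and the isopropyl group, C1 holds the other isobutyl group and O8, and O8 links C1 to O7, which bears the former H3. A solvent model enters by single points alone, on the geometries optimised in the gas phase; a barrier is counted from the reactant at its lowest located minimum; one level serves throughout, B3LYP-D3(BJ)/def2-SVP, and the energies are electronic. This step's barrier stands at 16.7 kcal/mol in the gas phase and at 18.0 kcal/mol in a conductor-like polarizable continuum model of toluene; that makes a shift of +1.3 kcal/mol. In the class as counted, 62 steps, this change of medium moves the barrier by +1.0 kcal/mol in the median; +0.5 kcal/mol to +1.6 kcal/mol covers eight of ten steps; this step belongs to those counted and lies within that span. With a further step of the class in view, the barrier in the gas phase plus 1.0 kcal/mol serves as the estimate of the one in the conductor-like model of toluene; that estimate has a margin of 0.6 kcal/mol, the span's greatest distance from the median; the margin tells how well the one medium's barrier can stand in for the other's, nothing on the continuum model's accuracy; with 0.6 kcal/mol of margin on 1.0 kcal/mol, eight cases of ten share the sign of the shift, while its size runs from +0.5 kcal/mol to +1.6 kcal/mol. Carried out on this step, the rule gives 16.7 kcal/mol plus 1.0 kcal/mol, that is 17.7 kcal/mol; computed in the conductor-like model of toluene, the barrier is 18.0 kcal/mol, a distance of 0.3 kcal/mol, inside the margin; without the 1.0 kcal/mol of the rule the gap is 1.3 kcal/mol.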